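`C[CH:4]=[CH2:6].C=N[CH2:8][CH:1]=[C:3]=C`

Six atoms make up the ring in which everything changes: C6, C4, C3, C1, C8 and H8. Two of them, C4 and C6, are the double bond of propene, `C[CH:4]=[CH2:6]`. The other four belong to the allene partner, `C=N[CH2:8][CH:1]=[C:3]=C`.

Reading the drawn structures, C4 is the inner alkene carbon and carries the methyl group, while C6 is the methylene end. In the second reactant C3 is the middle carbon of the allene, C1 is the allene carbon next to it, and C8 is the saturated carbon that sits between C1 and the imine nitrogen and holds H8. The product is `C=N/[CH:8]=[CH:1]\[C:3](=C)[CH:4](C)[CH3:6]`. To get there, C4-C3 forms and C6-H8 forms, while C8-H8 breaks. Around the ring, C4-C6 drops to a single bond, C3-C1 drops to a single bond, and C8-C1 rises to a double bond. The outer double bond of the allene and the imine double bond are drawn the same on both sides.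

What does the ring look like at the saddle point? Where does the hydrogen sit between its two carbons, and how wide is the gap between C4 and C3? The calculation gives lengths of 1.36 Å for C6-H8 and 2.36 Å for C4-C3 and 1.39 Å for C8-H8 at the transition state.

How far has each of these three bonds changed? A word on the scale used for that: bond orders are Wiberg bond orders in the IAO basis and charges are IAO charges, at B3LYP-D3(BJ)/def2-SVP on the data set's geometries. On the hydrogen, C8-H8 stands at 53% of its change in bond order at the transition state, and C6-H8 stands at 49% of its change in bond order. C8-H8 and C6-H8 are about equally far along at the transition state. How far has the carbon-carbon bond come? Here C4-C3 stands at 32% of its change in bond order at the transition state, and at the transition state, C6-H8 is further along than C4-C3. For the ring as a whole the calculation gives a synchronicity of 0.86 at the transition state, and this is a central transition state.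

Does the hydrogen carry much charge while it is held between two carbons? The calculation finds a charge of 0.16 e on H8 at the transition state, next to a charge of -0.36 e on C6 and a charge of -0.09 e on C8.

Now to what the step costs. A word on conventions: what follows is electronic energy at B3LYP-D3/TZVP in the gas phase wherever nothing else is named, with each barrier counted from the separate reactants, each as the data set optimised it on its own. Bond orders and charges are ours, at B3LYP-D3(BJ)/def2-SVP on the geometries of the RGD1 data set; the energies are that set's own, at B3LYP-D3/TZVP; the set assigned the saddle point to this reaction with a trained classifier, and it reports no path followed from it at a DFT level. How high is the climb? The calculation gives a barrier in electronic energy at B3LYP-D3/TZVP in the gas phase (above the separate reactants, each as the data set optimised it on its own) that comes to 32.6 kcal/mol. How do the two sides compare? The calculation gives a reaction energy in electronic energy at B3LYP-D3/TZVP in the gas phase (between the molecules of the two sides, each as the data set optimised it on its own) that comes to -39.3 kcal/mol. For the way back it gives a reverse barrier of 71.9 kcal/mol in electronic energy at B3LYP-D3/TZVP in the gas phase (above the product as the data set optimised it on its own).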